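`CC(=O)O/[CH:6]=[CH:8]/[C:9](C)=[CH2:5].C[C:3]#[C:4]C#N`

I start with the ring of six atoms, C5, C9, C8, C6, C3 and C4, and I write the step down as drawn: `CC(=O)O/[CH:6]=[CH:8]/[C:9](C)=[CH2:5].C[C:3]#[C:4]C#N>>CC(=O)O[C@H:6]1[CH:8]=[C:9](C)[CH2:5][C:4](C#N)=[C:3]1C`.

I read the left side. C5 is the methylene end of the four-carbon chain, C9 carries a methyl group, and C6 carries the ester oxygen. On the other partner, C3 carries a methyl group and C4 carries the cyano group. C5-C4 forms. C6-C3 forms. Those two new bonds close the ring. C9-C8 rises to a double bond. C5-C9 drops to a single bond, and so does C8-C6. C4-C3 drops to a double bond.

As drawn, from left to right, this step is a Diels-Alder reaction with an alkyne as the dienophile.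

I have the atoms, and now I want the height. How high is the barrier of this step? From which starting point do I count it? What becomes of the number when the method changes and the geometries stay? I take these in that order.

I fix the convention: the level is ωB97M-V/def2-TZVP//B3LYP-D3(BJ)/def2-SVP in the gas phase, the energies are given in electronic energy and a barrier is counted from the separated molecules, unless something else is named. Counted that way, the step has a 21.7 kcal/mol barrier at ωB97M-V/def2-TZVP//B3LYP-D3(BJ)/def2-SVP in the gas phase, in electronic energy, above the separated molecules.

Now the starting point. I move it to the reactant end of the path, and there the step has a 24.8 kcal/mol barrier at ωB97M-V/def2-TZVP//B3LYP-D3(BJ)/def2-SVP in the gas phase, in electronic energy, above the complex of the two partners.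

How far apart do the two zeros lie? Counted from the complex of the two partners the barrier in electronic energy at B3LYP-D3(BJ)/def2-SVP in the gas phase is 4.5 kcal/mol higher than counted from the separated molecules. The depth of the complex is no sharp number here: in a double-zeta basis close partners borrow each other's basis functions, and that lowers both the complex and the transition state by a few kcal/mol against the separated molecules.

I leave the starting point alone and turn to the method. The structures stay put, and only the energy evaluation changes.

With the saddle point and the minima on both sides kept as optimised at B3LYP-D3(BJ)/def2-SVP, the barrier in electronic energy above the separated molecules in the gas phase comes to 16.2 kcal/mol at B3LYP-D3(BJ)/def2-SVP, 14.9 kcal/mol at PBE0-D3(BJ)/def2-SVP, 21.9 kcal/mol at ωB97X-D/6-311+G(d,p), 20.3 kcal/mol at ωB97X-D/def2-SVP and 21.7 kcal/mol at ωB97M-V/def2-TZVP.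

I take the shifts in turn. With B3LYP-D3(BJ)/def2-SVP as the reference, PBE0-D3(BJ)/def2-SVP//B3LYP-D3(BJ)/def2-SVP gives a barrier, counted from the separated molecules, that is 1.3 kcal/mol lower, in electronic energy in the gas phase. Next, with B3LYP-D3(BJ)/def2-SVP as the reference, ωB97X-D/6-311+G(d,p)//B3LYP-D3(BJ)/def2-SVP gives a barrier, counted from the separated molecules, that is 5.7 kcal/mol higher, in electronic energy in the gas phase. And then, with B3LYP-D3(BJ)/def2-SVP as the reference, ωB97X-D/def2-SVP//B3LYP-D3(BJ)/def2-SVP gives a barrier, counted from the separated molecules, that is 4.1 kcal/mol higher, in electronic energy in the gas phase.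

Where does the step lead? The right side of the drawing is a six-membered ring with two double bonds, the cyano group on C4 and the ester oxygen on C6.

The step shows a reaction energy of -57.1 kcal/mol at B3LYP-D3(BJ)/def2-SVP in the gas phase, in electronic energy, between the minima at the two ends of the path. The path has a reaction energy of -60.6 kcal/mol at ωB97M-V/def2-TZVP//B3LYP-D3(BJ)/def2-SVP in the gas phase, in electronic energy, between the minima at the two ends of the path.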